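Start with what is drawn. One partner, `C[C:8](=[C:5]=O)[Si](C)(C)C`, is a ketene: C5 carries the oxygen and is double-bonded to C8, and C8 bears a methyl group and a trimethylsilyl group. The other partner, `[O:4]=[CH:1]C(F)F`, is an aldehyde: C1 carries a hydrogen and a difluoromethyl group and is double-bonded to O4. The product, `C[C@:8]1([Si](C)(C)C)[C:5](=O)[O:4][C@H:1]1C(F)F`, is a four-membered lactone. Two bonds form: C8-C1 and C5-O4. C8-C5 drops to a single bond, and C1-O4 drops to a single bond. The methyl and silyl groups both stay on C8.

From these structures one would expect the two new bonds to form unevenly. The forecaster pictured C5 as the electron-poor end of the ketene and expected the lone pair on O4 to attack it first. The trimethylsilyl group on C8 should delay C8-C1 and push it toward the end of the path. The silyl group was thought to stabilize negative charge building at C8, and that should make the oxygen attack easy to tolerate. The forecaster reasoned that C8-C1 would then complete the ring in a second stage. That second stage should run downhill, since the difluoromethyl group should make C1 a better acceptor. The forecaster expected a single transition state on that two-stage path. The forecaster judged that a four-membered ring with a quaternary carbon beside a silyl group would be hard to close, so the transition state should sit late. C5-O4 should be largely formed there, while C8-C1 would still be long. The difluoromethyl group was expected to make O4 a poorer nucleophile, and that should add to the cost of the climb. The forecaster also judged that this oxygen would do nothing to lower the barrier of an uncatalyzed ring closure.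

Now to the calculation, and to the path from the reactant end to the product end. Energies are given in electronic energy at B3LYP-D3(BJ)/def2-SVP in the gas phase, unless something else is named, and a barrier is counted from the complex of the two partners. By bond order is meant the Wiberg bond order in the IAO basis. Two distances carry the story of this step, and each comes with its bond order: the gap between C8 and C1 and the gap between C5 and O4. At 3% of the stretch of the path in which the bonds change the electronic energy at B3LYP-D3(BJ)/def2-SVP in the gas phase is 11.8 kcal/mol above the complex of the two partners, with C8-C1 at 2.47 Å (bond order 0.11), C5-O4 at 2.79 Å (0.02).

Where on the path does the energy peak? The transition state comes at 47% of the stretch of the path in which the bonds change. How high is that peak? The calculation gives a barrier of 30.2 kcal/mol in electronic energy above the complex of the two partners at B3LYP-D3(BJ)/def2-SVP in the gas phase. Alongside it stands a barrier of 28.9 kcal/mol in electronic energy above the complex of the two partners at ωB97M-V/def2-TZVP//B3LYP-D3(BJ)/def2-SVP in the gas phase. As for the height of the climb, the blind forecast of 27.0 kcal/mol for the barrier in electronic energy above the complex of the two partners at B3LYP-D3(BJ)/def2-SVP in the gas phase came out 3.2 kcal/mol too low.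

How far have the bonds come at the peak? The blind forecast that the transition state would be late does not hold: judged by how far the bond changes have come, the transition state is early. C8-C1 is further along than C5-O4 at the transition state.

Next, on the product side of the peak, look again at the same two gaps. At 76% of the stretch of the path in which the bonds change the electronic energy at B3LYP-D3(BJ)/def2-SVP in the gas phase is 7.1 kcal/mol above the complex of the two partners, with C8-C1 at 1.58 Å (bond order 0.92), C5-O4 at 1.83 Å (0.61).

Do the two bonds change together or one after the other? The blind forecast that C5-O4 would change before C8-C1 along the path does not hold: along the path C5-O4 lags behind C8-C1. C8-C1 is half changed at 43% of the stretch of the path in which the bonds change, and C5-O4 is half changed at 70% of that stretch.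

How many stages does the path have? The blind forecast that the path would run in two stages does not hold: the path has a single stage.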